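Two bonds have to be made and none broken outright in this reaction: `C[c:7]1[n:4][cH:6][cH:3][n:8][n:1]1.COC(=O)[C:10](OC(C)=O)=[CH2:9]>>COC(=O)[C@:10]1(OC(C)=O)[C@@H:3]2[CH:6]=[N:4][C@@:7](C)([N:1]=[N:8]2)[CH2:9]1`. The two new bonds are C7-C9 and C3-C10, both between carbons, and every other change at the reacting atoms is a change of bond order.

Start with the left side. The six-membered ring holds three nitrogens, N1, N8 and N4, and three carbons, C7, C3 and C6. C7 carries the methyl group and stands between N1 and N4. C3 and C6 each carry a hydrogen and are bonded to each other. The partner is an alkene: C9 is a plain methylene end, and C10 carries the acetoxy group and the methyl ester group.

Now follow the new bonds. C7 and C3 are three bonds apart whichever way one walks round the ring, so the alkene spans the ring from one to the other. C7-C9 closes at the carbon with the methyl group, and C3-C10 closes at the carbon with the hydrogen. C7 and C3 become the two bridgeheads of the product, each with four single bonds. Three two-atom bridges link them: N1 and N8, N4 and C6, C9 and C10.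

Each bridge can be read on its own. In the first, N1-N8 rises to a double bond, and C7-N1 and N8-C3 each drop to a single bond. In the second, N4-C6 rises to a double bond, and C7-N4 and C6-C3 each drop to a single bond. In the third, C9-C10 drops to a single bond.

A quick count checks this. Leaving the two carbonyl groups aside and drawing the ring with alternating bonds, the left side has four double bonds, three in the ring and one in the alkene. The product keeps two, and the two new single bonds make up the difference. The acetoxy, ester and methyl groups stay where they are.

How high is the barrier on the way to this bridged product?

Energies are electronic, at B3LYP-D3(BJ)/def2-SVP; the barrier is counted from the complex of the two partners; each number in a solvent rests on single points at the gas-phase geometries and is set against the gas phase; 0.5 kcal/mol or less counts as about the same. For this step the calculation finds a barrier of 27.4 kcal/mol in the gas phase. For acetonitrile, the conductor-like model lowers the barrier by 0.7 kcal/mol; SMD lowers it by 0.6 kcal/mol. For toluene, the conductor-like model lowers the barrier by 0.5 kcal/mol; SMD raises it by 0.1 kcal/mol: both count as about the same as in the gas phase. In the conductor-like model the barrier comes out about the same in acetonitrile and in toluene: 0.2 kcal/mol apart. By charge is meant the IAO charge. The labelled atoms are C7, N4, C6, C3, N8 and N1 of the ring and C9 and C10 of the alkene, and at them C7-C9 and C3-C10 form, N1-N8 and N4-C6 rise to double bonds, and C7-N1, N8-C3, C7-N4, C6-C3 and C9-C10 drop to single bonds. Signs aside, the labelled atoms bear about as much charge at the transition state as at the reactant end of the path. In every 100 steps computed alike whose labelled atoms bear about as much charge, signs aside, at the transition state, acetonitrile in the conductor-like model lowers the barrier in 47, raises it in 18 and leaves it about the same in 35: this step belongs to the 47 with the lower barrier; in SMD acetonitrile lowers this step's barrier.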